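The forecaster could see the drawn structures and the bonds that change, and it could see no number of the calculation. The reaction is `C[C:1](=[O:9])[O:5][C@H:3]1[C@@H](O)[C@H](n2cnc3c2ncnc3N)O[C@@H:2]1CN1CCC2(CC1)CNCC2>>[O:5]=[C:1](C)[OH:9].c1nc2c(N)ncnc2n1[C@H]1[C@H](O)[CH:3]=[C:2](CN2CCC3(CC2)CCNC3)O1`. Read left to right, the step is a loss of acetic acid from an acetate.

The ring in the reactant has five atoms, one of them oxygen. O5 joins the acetyl carbon C1 to the ring carbon C3, and O9 is the carbonyl oxygen on C1. The neighbouring ring carbon C2 bears H2, the ring oxygen and the side arm with its amine. As drawn, O5-C3 breaks, C2-H2 breaks and O9-H2 forms. C3-C2 turns into a double bond, C1-O9 becomes single and C1-O5 becomes double.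

The forecaster pictured O9 reaching over for H2 on C2 with the O5-C3 bond breaking. It reasoned that the acetate on C3 and the hydrogen on C2 would lie on the same face of the ring. It thought the ring would hold these two groups nearly eclipsed, so little twisting should be needed. The forecaster assumed that C3 would carry some positive charge. It reasoned that a secondary centre should help. It argued that the neighbouring carbon with its hydroxyl group and the ring oxygen would withdraw electrons and disfavour that charge. It thought the ring oxygen should conjugate with the new double bond and give the product extra stabilisation. The forecaster concluded that these effects would roughly cancel. The forecaster expected an ordinary barrier for a secondary acetate in the gas phase. For H2 the forecaster expected a fairly bent but efficient transfer. It reasoned that C2 and O9 would share H2 nearly equally.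

Now to the calculation. Coordinates and energies were computed with a neural network potential named OrbMol v2. The potential approximates ωB97M-V in def2-TZVPD. Each electronic energy carries a correction from a small network trained on related steps at the potential's target DFT level. The scale is gas-phase electronic energy, from the minimum at the start of the path.

The step costs an activation barrier of 54.5 kcal/mol. The blind guess of 46.0 kcal/mol for the barrier ended up 8.5 kcal/mol too low. The reaction as a whole carries a reaction energy of 2.7 kcal/mol, from the first minimum to the last, with the products together as one complex. One starting conformer lies behind the barrier.

Take the bond between the ring and the acetate oxygen. The calculation yields O5-C3 at 1.44 Å in the path's first minimum and O5-C3 at 2.18 Å in the transition state. The bond orders are Wiberg's, taken from GFN2-xTB. That same bond carries O5-C3 with a bond order of 0.21 at the saddle point. The ring bond between the two carbons shows C3-C2 with a bond order of 1.33. The acetate unit shows C1-O9 with a bond order of 1.44 and C1-O5 with a bond order of 1.46.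

H2 is next, with C2-H2 measuring 1.09 Å at the path's reactant end and C2-H2 at 1.25 Å at the saddle point. The guess of 1.30 Å for C2-H2 proved 0.05 Å too long. The same bond carries C2-H2 with a bond order of 0.51.

The new bond on H2 shows O9-H2 with a bond order of 0.27. The acid has O9-H2 measuring 1.00 Å at the end of the path. Beside that stands O9-H2 at 1.46 Å in the transition structure. The forecast of 1.32 Å for O9-H2 turned out 0.14 Å too short. At the saddle point H2 is shared less equally than forecast, held more by C2 than by O9. Electronic energies contain no zero-point energy, while a hydrogen moves in this step. Not drawn is a hydrogen bond at all three points, from a hydroxyl hydrogen to O5. Not drawn is a hydrogen bond at the end, from the former H2 to a nitrogen.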